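The 3-cyanophenyl member: `N#Cc1cccc([C:6]2=[CH:8][CH2:3][O:1][S@@:5](=O)[CH2:2]2)c1>>N#Cc1cccc([C:6]([CH:8]=[CH2:3])=[CH2:2])c1.O=[S:5]=[O:1]`

The hydrogen member: `O=[S@@:5]1[CH2:2][CH:6]=[CH:8][CH2:3][O:1]1>>O=[S:5]=[O:1].[CH2:2]=[CH:6][CH:8]=[CH2:3]`

As drawn, from left to right, either reaction is a retro-hetero-Diels-Alder loss of sulfur dioxide from a sultine to a diene.

What stays the same in both: a ring of six atoms, running S5, C2, C6, C8, C3, O1 and back to S5. S5 also carries an oxygen outside the ring, and that sulfur-oxygen double bond is untouched as drawn. C2 and C3 are methylene carbons, C2 bound to sulfur and C3 to the ring oxygen O1, and C6 and C8 share the ring's one carbon-carbon double bond. Two bonds break in each reaction, C2-S5 and C3-O1, and no two atoms that were apart end up bonded. What remains reorganises as drawn: C2-C6 rises to a double bond, C8-C3 rises to a double bond, C6-C8 drops to a single bond, and O1-S5 rises to a double bond. The products are sulfur dioxide, built from S5, O1 and the outer oxygen, and an open diene chain, C2, C6, C8, C3.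

The one change sits on C6. The hydrogen member has a hydrogen there. The 3-cyanophenyl member has a benzene ring there, attached by a carbon-carbon single bond, with the cyano group meta to that attachment. C6 itself breaks no bond and keeps both ring neighbours, and it stands next to C2, which parts from S5. In the products the group is on an inner carbon of the diene: the hydrogen member gives butadiene, the 3-cyanophenyl member that chain bearing the aryl group on C6.

The two barriers have the same kind of zero: the reactant at its lowest located minimum; the numbers compared are electronic energies at B3LYP-D3(BJ)/def2-SVP; at 1.0 kcal/mol or less a gap counts as too close to call; both media use one set of geometries, optimised in the gas phase.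

In the gas phase the calculation gives 18.9 kcal/mol for the 3-cyanophenyl member and 21.5 kcal/mol for the hydrogen member: the two lie 2.6 kcal/mol apart, and the 3-cyanophenyl member has the lower barrier.

For the 3-cyanophenyl member the barrier in a conductor-like polarizable continuum model of acetonitrile is 18.9 kcal/mol, for the hydrogen member it is 21.3 kcal/mol: the 3-cyanophenyl member has the lower barrier, by 2.4 kcal/mol.

Going from the gas phase to the conductor-like model of acetonitrile, the barrier of the 3-cyanophenyl member moves by 0.0 kcal/mol, that of the hydrogen member by -0.2 kcal/mol; the gap between the two, counted as the hydrogen member's barrier less the 3-cyanophenyl member's, changes from +2.6 kcal/mol to +2.4 kcal/mol, by 0.2 kcal/mol.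

Over 240 counted pairs, made of 221 reactions of this class, 0.5 kcal/mol is the median size of a barrier's move and 0.3 kcal/mol that of a gap's; eight of ten gaps move by 0.7 kcal/mol or less; counted over the 117 pairs whose gap is called in the gas phase: the same order in the conductor-like model of acetonitrile in 109, the other order in none, too close to call in 8; this pair is among those counted.

Should a further pair of this class come up, the gap in the conductor-like model of acetonitrile is estimated as the gap in the gas phase, plus or minus 0.7 kcal/mol in eight cases of ten; a single barrier moves further, though by less than twice as much: 0.5 kcal/mol in the median against 0.3 kcal/mol; the 0.7 kcal/mol comes from the spread of the gaps' moves and says nothing of the error of the continuum model.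

This pair's own move of the gap, 0.2 kcal/mol, lies within the 0.7 kcal/mol that covers eight cases of ten; and the order stands: the lower barrier is the 3-cyanophenyl member's in the gas phase and in the conductor-like model of acetonitrile.

How often such an estimate holds was counted on some computed cases of the class; for further cases it may hold less often.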